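A: Start at the reactant end, with every bond as drawn in `C[C:2](=[C:8](N)N)/[CH:3]=[CH:7]\N`. C8 carries two amino groups and is doubly bonded to C2, which bears the methyl group. C2 is singly bonded to C3, and C3 is doubly bonded to C7, which carries one amino group.

B: And the product?

A: `C[C:2]1=[CH:3][C@@H:7](N)[C:8]1(N)N`. C8 and C7 are the two ends of the four-carbon chain, so joining them closes a ring of four atoms. C8-C7 forms. C8-C2 drops to a single bond. C2-C3 rises to a double bond. C3-C7 drops to a single bond.

B: Four bonds, then, and all four reacting atoms lie in the ring at the transition state. My questions: how high is the climb, where on the path does the transition state lie, and do the four bonds change in one go or in separate phases?

A: Two conventions before any number. For the energies, what follows is electronic energy at B3LYP-D3(BJ)/def2-SVP in the gas phase wherever nothing else is named, with each barrier counted from the minimum at the reactant end of the path. For the bonding, bond orders are Wiberg bond orders in the IAO basis.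

B: Agreed. Then watch the gap between C8 and C7, the one contact that has to become a bond. Where do these two carbons stand a quarter of the way in?

A: The calculation gives this answer for the gap: at 25% of the stretch of the path in which the bonds change the electronic energy at B3LYP-D3(BJ)/def2-SVP in the gas phase is 45.0 kcal/mol above the minimum at the reactant end of the path, with C8-C7 at 2.47 Å (bond order 0.18).

B: Next thing to look at is the top. Where is it?

A: According to the calculation, the transition state comes at 53% of the stretch of the path in which the bonds change. In addition, judged by how far the bond changes have come, the transition state is central.

B: And the new bond itself, when does it reach its midpoint?

A: The calculation finds that C8-C7 reaches half of its change at 56% of the stretch of the path in which the bonds change.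

B: How high is the top?

A: The path's own level gives a barrier of 51.9 kcal/mol in electronic energy above the minimum at the reactant end of the path at B3LYP-D3(BJ)/def2-SVP in the gas phase. A single-point energy on the same geometries gives a barrier of 53.6 kcal/mol in electronic energy above the minimum at the reactant end of the path at ωB97M-V/def2-TZVP//B3LYP-D3(BJ)/def2-SVP in the gas phase.

B: My third question is still open. Do the ring bond and the three bonds of the chain change in separate phases?

A: The calculation finds that along the path the bonds change in one stage.

B: Then go to the product end. What I want to see there is the ring-closing contact again, and the energy of the molecule at that place.

A: For that end of the stretch the calculation finds that at 97% of the stretch of the path in which the bonds change the electronic energy at B3LYP-D3(BJ)/def2-SVP in the gas phase is 33.7 kcal/mol above the minimum at the reactant end of the path, with C8-C7 at 1.74 Å (bond order 0.83).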